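`C[CH:3]=[C:1]=O.c1csc([CH:6]=[O:9])c1`

Two new bonds, C3-C6 and C1-O9, have to be made in `C[CH:3]=[C:1]=O.c1csc([CH:6]=[O:9])c1>>C[C@@H:3]1[C:1](=O)[O:9][C@@H:6]1c1cccs1`. As drawn, from left to right, this step is a [2+2] cycloaddition of a ketene with a carbonyl compound to a beta-lactone. The ketene, `C[CH:3]=[C:1]=O`, has two cumulated double bonds that run from C3 through C1 to an unlabelled oxygen. C1 carries only these two double bonds and bears no hydrogen. C3 bears one hydrogen and a methyl group. The carbonyl compound, `c1csc([CH:6]=[O:9])c1`, is an aldehyde of thiophene. Its carbonyl carbon C6 is doubly bonded to O9, bears one hydrogen, and is joined to the ring carbon next to sulfur. The thiophene ring has five atoms, four carbons and one sulfur, and none of them carries a label, for no bond of that ring changes as drawn. The new bond C3-C6 joins the methyl-bearing end of the ketene to the carbonyl carbon of the aldehyde. The new bond C1-O9 joins the middle carbon of the ketene to the carbonyl oxygen of the aldehyde. C3-C1 drops to a single bond, and C6-O9 drops to a single bond. The new ring of the product has four atoms: C1, C3, C6 and O9. In that ring, C1 is a carbonyl carbon that now bears O9, C3 bears its methyl group and hydrogen, and C6 bears its hydrogen and the thiophene ring. C3 and C6 are both stereocentres in the product as drawn. Both barriers are electronic energies in the gas phase, counted from the separated molecules, on geometries from B3LYP-D3(BJ)/def2-SVP. Between M06-2X/def2-TZVP and ωB97M-V/def2-TZVP this step's barrier moves by +0.2 kcal/mol: from 25.1 kcal/mol to 25.3 kcal/mol. Among the 357 steps of its class computed alike the median move is -0.9 kcal/mol; between -1.3 kcal/mol and 0.0 kcal/mol lie eight of ten: this step lies over the upper end of that span. A next step of this class computed alike: its barrier at M06-2X/def2-TZVP plus the class's median, give or take 0.9 kcal/mol, is what to expect at ωB97M-V/def2-TZVP: it held in eight of ten or more of these steps. On this step itself 25.1 kcal/mol with the median added gives 24.2 kcal/mol, 1.1 kcal/mol from the 25.3 kcal/mol at ωB97M-V/def2-TZVP: outside that allowance.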